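Notes to self, so I can find this step again. Start with what is drawn in `COc1cccc([C@:4]2(C)[CH2:2][C:6](=O)[O:9]2)c1`. C4 carries a methyl group and a phenyl ring with a methoxy group meta to the point of attachment, and C4 is also bonded to the ring oxygen O9. Next to C4 sits C2, a plain methylene. C6 is the carbonyl carbon, bonded to both C2 and O9. The molecule holds a four-membered ring, and that ring is what comes apart here.

Two bonds break, C2-C6 and C4-O9. C2-C4 rises to a double bond and O9-C6 rises to a double bond, and the two fragments are `C=C(C)c1cccc(OC)c1` and `O=C=O`, the alkene and carbon dioxide.

The saddle point and the minima on both sides were optimised at B3LYP-D3(BJ)/def2-SVP, and every other level below is a single point on those geometries. How high is the barrier at the geometry's own level? How far does that number differ at each other level, and what happens to the reaction energy?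

The level is B3LYP-D3(BJ)/def2-SVP in the gas phase and the energies are given in electronic energy, unless something else is named; a barrier is counted from the reactant at its lowest located minimum. For this step the calculation has a barrier of 30.1 kcal/mol in electronic energy above the reactant at its lowest located minimum at B3LYP-D3(BJ)/def2-SVP in the gas phase. For the two sides of the step there is a reaction energy in electronic energy between the separate, relaxed molecules of the two sides at B3LYP-D3(BJ)/def2-SVP in the gas phase that comes to -7.6 kcal/mol.

Now swap the basis set and leave the rest alone, which gives a barrier of 29.2 kcal/mol in electronic energy above the reactant at its lowest located minimum at B3LYP-D3(BJ)/6-31G(d)//B3LYP-D3(BJ)/def2-SVP in the gas phase. Across the step, that swap yields a reaction energy in electronic energy between the separate, relaxed molecules of the two sides at B3LYP-D3(BJ)/6-31G(d)//B3LYP-D3(BJ)/def2-SVP in the gas phase that comes to -6.0 kcal/mol. In electronic energy in the gas phase, the change from B3LYP-D3(BJ)/def2-SVP to B3LYP-D3(BJ)/6-31G(d)//B3LYP-D3(BJ)/def2-SVP moves the barrier, counted from the reactant at its lowest located minimum, by 0.9 kcal/mol, which counts as about the same.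

Next, a new functional on that same basis set. Single points here come out with a barrier of 40.0 kcal/mol in electronic energy above the reactant at its lowest located minimum at M06-2X/6-31G(d)//B3LYP-D3(BJ)/def2-SVP in the gas phase. The two sides are then separated by a reaction energy in electronic energy between the separate, relaxed molecules of the two sides at M06-2X/6-31G(d)//B3LYP-D3(BJ)/def2-SVP in the gas phase that comes to -2.3 kcal/mol. In electronic energy in the gas phase, the change from B3LYP-D3(BJ)/def2-SVP to M06-2X/6-31G(d)//B3LYP-D3(BJ)/def2-SVP raises the barrier, counted from the reactant at its lowest located minimum, by 9.9 kcal/mol.

Then a basis-set swap on that last entry, and the calculation has a barrier of 36.6 kcal/mol in electronic energy above the reactant at its lowest located minimum at M06-2X/6-311+G(d,p)//B3LYP-D3(BJ)/def2-SVP in the gas phase. Alongside it stands a reaction energy in electronic energy between the separate, relaxed molecules of the two sides at M06-2X/6-311+G(d,p)//B3LYP-D3(BJ)/def2-SVP in the gas phase that comes to -7.2 kcal/mol. In electronic energy in the gas phase, the change from B3LYP-D3(BJ)/def2-SVP to M06-2X/6-311+G(d,p)//B3LYP-D3(BJ)/def2-SVP raises the barrier, counted from the reactant at its lowest located minimum, by 6.5 kcal/mol.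

The final entry keeps that basis set and brings in a third functional, with a barrier of 34.5 kcal/mol in electronic energy above the reactant at its lowest located minimum at ωB97X-D/6-311+G(d,p)//B3LYP-D3(BJ)/def2-SVP in the gas phase. For the whole step it has a reaction energy in electronic energy between the separate, relaxed molecules of the two sides at ωB97X-D/6-311+G(d,p)//B3LYP-D3(BJ)/def2-SVP in the gas phase that comes to -7.1 kcal/mol. In electronic energy in the gas phase, the change from B3LYP-D3(BJ)/def2-SVP to ωB97X-D/6-311+G(d,p)//B3LYP-D3(BJ)/def2-SVP raises the barrier, counted from the reactant at its lowest located minimum, by 4.5 kcal/mol.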